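In `FC(F)(F)/[CH:5]=[CH:4]/[CH:3]=[CH2:8].O=[N+]([O-])[C:7]1=[CH:1]CCC1>>O=[N+]([O-])[C@@:7]12CCC[C@@H:1]1[CH2:8][CH:3]=[CH:4][C@@H:5]2C(F)(F)F` two bonds have to be made, C8-C1 and C5-C7, and the drawing has no bond that breaks outright: C1-C7 drops to a single bond, as do C8-C3 and C4-C5, while C3-C4 rises to a double bond. The step drawn here, read from left to right, is a Diels-Alder reaction. The ring that holds the reacting double bond sits under the diene's two inner atoms, and the group on that ring's reacting carbon points away from them. Partner A is `[CH2:8]=[CH:3]/[CH:4]=[CH:5]/C(F)(F)F`, which bears C3, C4, C5 and C8, and partner B is `O=[N+]([O-])[C:7]1=[CH:1]CCC1`, which bears C1 and C7.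

Partner B is built on a five-membered carbon ring. C7 carries the nitro group and C1 a single hydrogen, and both are members of that ring. On partner A, C5 carries the trifluoromethyl group and a hydrogen, while C8 is a methylene end. C3 and C4 each carry one hydrogen and take on no new substituent. C1, C7, C5, C4, C3 and C8 then close into a new ring, and the drawn product keeps C3-C4 as its one double bond. The two ends of partner A differ, and so do C1 and C7. How long is each new bond at the transition state, and how far has each come? Where between reactant and product does that structure lie?

Bond orders are Wiberg bond orders in the IAO basis and charges are IAO charges, at B3LYP-D3(BJ)/def2-SVP. The optimised structure has 2.10 Å for C8-C1 and 2.46 Å for C5-C7 at the transition state. The saddle point shows C8-C1 with a bond order of 0.43 and C5-C7 with a bond order of 0.25. Along the chain of partner A, the structure has C3-C4 with a bond order of 1.35, C8-C3 with a bond order of 1.46 and C4-C5 with a bond order of 1.54. On partner B it has C1-C7 with a bond order of 1.40. C8-C1 has covered 43% of the way to its product bond order, and C5-C7 has covered 26% of the way to its product bond order. The two forming bonds have made 34% of their change in bond order on average, and the structure has a synchronicity of 0.76 at the transition state. The transition state is early, and the path has a single stage.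

How high does the path climb to reach this structure? The level is ωB97M-V/def2-TZVP//B3LYP-D3(BJ)/def2-SVP in the gas phase, the energies are given in electronic energy and a barrier is counted from the separated molecules, unless something else is named. Level after level on the same structures (the saddle point and the minima on both sides, from B3LYP-D3(BJ)/def2-SVP), the barrier in electronic energy above the separated molecules in the gas phase reads 9.4 kcal/mol at B3LYP-D3(BJ)/def2-SVP, 9.2 kcal/mol at B3LYP-D3(BJ)/6-31G(d), 17.4 kcal/mol at M06-2X/def2-TZVP, 8.2 kcal/mol at PBE0-D3(BJ)/def2-SVP and 18.1 kcal/mol at ωB97M-V/def2-TZVP.

What does it cost to bend each partner into this shape, and what does their contact pay back? The 18.2 kcal/mol of electronic energy to distort partner A, the 13.4 kcal/mol of electronic energy to distort partner B and the electronic interaction energy of -22.2 kcal/mol between them add up to the barrier of 9.4 kcal/mol in electronic energy above the separated molecules at B3LYP-D3(BJ)/def2-SVP in the gas phase.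

Which partner gives up electrons on the way, and which pairing of frontier orbitals lies closer? Partner A has given up 0.06 e of charge at the transition state, and partner B has taken up 0.06 e of charge at the transition state. For the frontier orbitals, the gap from the HOMO of partner B to the LUMO of partner A at B3LYP-D3(BJ)/def2-SVP, 5.9 eV, is larger than the gap from the HOMO of partner A to the LUMO of partner B at B3LYP-D3(BJ)/def2-SVP, 4.8 eV.

Where does the step end? The step ends with a -47.7 kcal/mol reaction energy at ωB97M-V/def2-TZVP//B3LYP-D3(BJ)/def2-SVP in the gas phase, in electronic energy, between the separate, relaxed molecules of the two sides.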